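In `[CH:6]#[N+:1][O-:5].c1coc([C:3]#[N:7])n1>>c1coc(-[c:3]2[o:5][n:1][cH:6][n:7]2)n1`, C6 of the nitrile oxide bears one hydrogen and no other group, while C3 of the nitrile is attached to an oxazole ring, at the ring carbon that stands between the ring oxygen and the ring nitrogen. The nitrile oxide is an unbranched chain of three heavy atoms: C6 is triply bonded to N1, which carries a formal positive charge, and N1 is singly bonded to O5, which carries a formal negative charge. In the nitrile, C3 is triply bonded to N7, a terminal atom that bears nothing else. The two ends of the nitrile oxide add across this cyano group: in the same step, C6 forms a new bond to N7 and O5 forms a new bond to C3. C6-N1 and N7-C3, each triple in the reactants, drop to double bonds. The product has a new ring of five atoms. In it, O5 is bonded to both N1 and C3, N7 is bonded to both C3 and C6, and the formal charges are gone.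
This reaction's class has a card (a summary in numbers, counted over reactions of one class), which rests on 33 reactions of our own computing; each is, as drawn, a 1,3-dipolar cycloaddition of a nitrile oxide to a nitrile; these reactions all pair a nitrile oxide with a nitrile whose cyano group stands on a saturated carbon or an aromatic ring, a cyanoformate ester, a carbamoyl cyanide, a sulfonyl cyanide, or an N,N-disubstituted cyanamide; they have 8 to 11 non-hydrogen atoms in all. A barrier counts from the separated molecules; all energies are electronic, at ωB97M-V/def2-TZVP//B3LYP-D3(BJ)/def2-SVP in the gas phase. The card's median barrier is 10.7 kcal/mol, and eight of ten of its barriers lie between 8.6 kcal/mol and 14.1 kcal/mol. The card's test on itself: each member is left out in turn and given the median of the others; the mean absolute error is 1.8 kcal/mol, and 61% of the estimates lie within two kcal/mol. The card's estimate for this reaction, made without it, comes to 10.7 kcal/mol. The calculation on this reaction itself puts the barrier at 15.9 kcal/mol. That lies over the upper end of the span of the card's middle eight tenths. 5.2 kcal/mol too low: so the estimate came out, a miss larger than the card's mean error of 1.8 kcal/mol. At the saddle point, C6-N7 measures 1.97 Å to 2.09 Å in eight of ten of the card's reactions, 2.03 Å by the card's estimate and 1.99 Å in the calculation; O5-C3 measures 2.19 Å to 2.51 Å in eight of ten of the card's reactions, 2.27 Å by the card's estimate and 2.30 Å in the calculation.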